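The bonds to be made in `CC(=O)[N-:9][N+:5](C)=[CH2:3].O=[N+]([O-])[CH:6]=[CH2:2]>>CC(=O)[N:9]1[N:5](C)[CH2:3][CH2:2][C@H:6]1[N+](=O)[O-]` are C3-C2 and N9-C6. As drawn, from left to right, this step is a 1,3-dipolar cycloaddition of an azomethine imine to an alkene. No bond breaks outright: C3-N5 drops to a single bond, and C2-C6 drops to a single bond. The left side holds two molecules. In the azomethine imine, C3 is a methylene carbon doubly bonded to N5, which bears a methyl group and a formal positive charge. N5 is singly bonded to N9, which bears an acetyl group and a formal negative charge. The other molecule is nitroethene, with C2 as its methylene end and C6 as the carbon that bears the nitro group and one hydrogen. The right side holds one molecule, a pyrazolidine: a five-membered ring of two adjacent nitrogens and three carbons. The formal charges on N5 and N9 are gone in this product. C3 and C2 are now adjacent methylene carbons of the ring. C6 is a stereocentre, drawn as one configuration, and carries the nitro group, a hydrogen, C2 and N9. By reaction energy is meant the difference between the separate, relaxed molecules of the two sides; electronic energies in the gas phase are used throughout; both levels are run on one set of geometries, from B3LYP-D3(BJ)/def2-SVP. This step's reaction energy reads -42.0 kcal/mol at B3LYP/def2-SVP and -50.7 kcal/mol at B3LYP-D3(BJ)/def2-SVP; that is a shift of -8.7 kcal/mol. In this class, with 238 steps counted, the shift has its median at -8.8 kcal/mol; -10.7 kcal/mol to -7.3 kcal/mol holds eight of ten; among those counted, this step lies inside that span. With a further step of this class in hand, take 8.8 kcal/mol off the value at B3LYP/def2-SVP, and the result estimates that step's reaction energy at B3LYP-D3(BJ)/def2-SVP, with a margin of 1.9 kcal/mol, as far as that span reaches from the median; such a margin covers the move from one level to the other and says nothing of the error left at the second. This step by the rule: -42.0 kcal/mol less 8.8 kcal/mol comes to -50.8 kcal/mol; the value computed at B3LYP-D3(BJ)/def2-SVP is -50.7 kcal/mol; the difference, 0.1 kcal/mol, is inside the margin.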